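Question: how does the four-membered ring `O=[C:2]1[O:4][CH2:6][NH:3]1` fall apart into `[NH:3]=[CH2:6]` and `O=[C:2]=[O:4]`, how high is the climb, and what does the transition state look like?

The forecaster could see the drawn structures, the list of bonds that change, the method and the medium. It could see no length, no energy and no bond order from the calculation. What anyone reads off the drawing is this. The ring holds four atoms: C2, O4, C6 and N3. N3-C2 breaks and C6-O4 breaks. The two ring bonds that remain are drawn as double bonds in the fragments, so the ring splits into two closed-shell molecules.

The forecaster reasoned that the lone pair on the nitrogen would be the main electronic help. It expected the methylene carbon to take on cationic character as its bond to oxygen stretched, and it expected the neighbouring nitrogen to stabilise that character. The departing oxygen was expected to become carboxylate-like on the fragment that leaves as carbon dioxide. The forecaster therefore expected the carbon-oxygen bond to be the more stretched of the two at the saddle point. The forecaster thought that the amide-type conjugation between nitrogen and the carbonyl carbon would resist cleavage, so that this bond should be extended to a lesser degree. The forecaster judged that one bond would be advanced and the other only partly so, and that the transition state should then lie midway along the path. For the climb, the forecaster argued that breaking two sigma bonds in a four-centre arrangement would be costly even with the help of the heteroatom.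

Now the calculation, geometry before energy. The ring starts with N3-C2 at 1.39 Å at the reactant end of the path and C6-O4 at 1.44 Å. At the saddle point the calculation gives lengths of 1.56 Å for N3-C2 and 2.07 Å for C6-O4 at the transition state, with a single imaginary frequency of 654i cm-1. On the motion along that mode, of the stretching of the two breaking bonds in the imaginary mode, C6-O4 makes up 70%.

A word on definitions comes next: charges are IAO charges and bond orders are Wiberg bond orders in the IAO basis, at B3LYP-D3(BJ)/def2-SVP. The calculation finds that N3-C2 has made 32% of its change in bond order at the transition state, and that C6-O4 has made 63% of its change in bond order. For the pair, the two breaking bonds have made 47% of their change in bond order on average. The calculation also gives a synchronicity of 0.67 at the transition state, and along the path the bonds change in one stage. The oxygen that leaves carries a charge of -0.38 e on O4 at the reactant end of the path and a charge of -0.51 e on O4 at the transition state.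

For the energies a convention is needed: unless something else is named, an energy here is an electronic energy at ωB97M-V/def2-TZVP on geometries from B3LYP-D3(BJ)/def2-SVP in the gas phase, and a barrier is counted from the minimum at the reactant end of the path. The calculation gives a barrier of 38.2 kcal/mol in electronic energy above the minimum at the reactant end of the path at ωB97M-V/def2-TZVP//B3LYP-D3(BJ)/def2-SVP in the gas phase. For the whole step it gives a reaction energy of -11.0 kcal/mol in electronic energy between the minima at the two ends of the path at ωB97M-V/def2-TZVP//B3LYP-D3(BJ)/def2-SVP in the gas phase.

The verdicts follow, item by item. On the carbon-oxygen distance: the blind forecast of 2.05 Å for C6-O4 at the transition state came out 0.02 Å too short, which counts as a hit. On the carbon-nitrogen distance: the forecast of 1.75 Å for N3-C2 came out 0.19 Å too long. On the place of the saddle point along the path: the blind forecast that the transition state would be central holds: the transition state is central. On the height of the climb: the blind forecast of 36.0 kcal/mol for the barrier in electronic energy above the minimum at the reactant end of the path at ωB97M-V/def2-TZVP//B3LYP-D3(BJ)/def2-SVP in the gas phase came out 2.2 kcal/mol too low.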